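I start with what is drawn. The reactant is `C[N:8]([C:5](O)=[O:9])[C:4](=O)O`. N8 carries a methyl group and two carboxyl carbons, C5 and C4. Each of these carbons bears a hydroxyl group and a doubly bonded oxygen. The doubly bonded oxygen on C5 is O9. So N8 sits between two like groups, and O9 is two bonds away from N8.

Now the product, `C/[N:8]=[C:5](\O)[O:9][C:4](=O)O`. C4 is no longer on N8. It hangs on O9. I go through the bonds one by one. C4-O9 forms. N8-C4 breaks. N8-C5 rises to a double bond. C5-O9 drops to a single bond. The whole carboxyl group around C4 moves from nitrogen to oxygen, and it keeps its own hydroxyl group and its own doubly bonded oxygen. The methyl group stays on N8. The hydroxyl group stays on C5.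

Which atoms take part at the saddle point? I count N8, C5, O9 and C4. At the saddle point these reacting atoms form a ring of four atoms.

The saddle point and the minima on both sides were optimised at B3LYP-D3(BJ)/def2-SVP. Every other level is a single point on those structures. That leaves my questions. How high is the barrier for this shift? What does each of the other levels give for it? How high does the product lie above the reactant? By how much does the barrier move against the level of the geometries?

I need a convention for the energies: barriers are counted from the minimum at the reactant end of the path; unless something else is named they are given in electronic energy, in the gas phase, at B3LYP-D3(BJ)/def2-SVP.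

I take the barrier. For the level of the geometries the calculation gives a barrier in electronic energy above the minimum at the reactant end of the path at B3LYP-D3(BJ)/def2-SVP in the gas phase that comes to 49.5 kcal/mol. Next I leave the dispersion term away, and the calculation gives a barrier in electronic energy above the minimum at the reactant end of the path at B3LYP/def2-SVP//B3LYP-D3(BJ)/def2-SVP in the gas phase that comes to 48.5 kcal/mol. Then a new name with a new basis set, for which the calculation gives a barrier in electronic energy above the minimum at the reactant end of the path at M06-2X/def2-TZVP//B3LYP-D3(BJ)/def2-SVP in the gas phase that comes to 49.4 kcal/mol. For the fourth level the calculation gives a barrier in electronic energy above the minimum at the reactant end of the path at ωB97M-V/def2-TZVP//B3LYP-D3(BJ)/def2-SVP in the gas phase that comes to 47.9 kcal/mol.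

Now the reaction energies, in the same order. From the minima the calculation gives a reaction energy in electronic energy between the minima at the two ends of the path at B3LYP-D3(BJ)/def2-SVP in the gas phase that comes to 29.0 kcal/mol. The next entry is a reaction energy in electronic energy between the minima at the two ends of the path at B3LYP/def2-SVP//B3LYP-D3(BJ)/def2-SVP in the gas phase that comes to 27.9 kcal/mol. After that the calculation gives a reaction energy in electronic energy between the minima at the two ends of the path at M06-2X/def2-TZVP//B3LYP-D3(BJ)/def2-SVP in the gas phase that comes to 26.2 kcal/mol. The row closes with a reaction energy in electronic energy between the minima at the two ends of the path at ωB97M-V/def2-TZVP//B3LYP-D3(BJ)/def2-SVP in the gas phase that comes to 27.1 kcal/mol.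

Only the shifts of the barrier remain. According to the calculation, going from B3LYP-D3(BJ)/def2-SVP to M06-2X/def2-TZVP//B3LYP-D3(BJ)/def2-SVP, in electronic energy in the gas phase, moves the barrier, counted from the minimum at the reactant end of the path, by 0.1 kcal/mol, which counts as about the same. According to the calculation again, going from B3LYP-D3(BJ)/def2-SVP to ωB97M-V/def2-TZVP//B3LYP-D3(BJ)/def2-SVP, in electronic energy in the gas phase, lowers the barrier, counted from the minimum at the reactant end of the path, by 1.6 kcal/mol.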